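On the carbene `C[C:1][O:4]C`, C1 carries a methyl group and a methoxy group whose oxygen is O4, and those two groups are all it is bonded to; it bears no hydrogen. On the hydrosilane `C[SiH:2](C)c1cccnc1`, Si2 carries two methyl groups, a pyridine ring joined through the carbon meta to its nitrogen, and the hydrogen H2. The step as drawn reads `C[C:1][O:4]C.C[SiH:2](C)c1cccnc1>>C[C@@H:1]([O:4]C)[Si:2](C)(C)c1cccnc1`. The step drawn here, read from left to right, is an insertion of a singlet carbene into the Si-H bond of a hydrosilane.

Two molecules stand on the left and one on the right, `C[O:4][C@H:1](C)[Si:2](C)(C)c1cccnc1`, an ether whose carbon C1 also bears the silyl group. The product side has two new bonds, C1-Si2 and C1-H2, and both of them end at C1. One bond is gone: Si2-H2. Carbon C1 has two bonded neighbours in the carbene and four in the product. Those four are all different, namely methyl, methoxy, silyl and hydrogen, so C1 is a stereocentre, and the drawing gives it one definite configuration. The two molecules on the left have no stereocentre. Si2 has four bonded neighbours on each side of the arrow, with C1 on the right in the place that H2 holds on the left.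

Each reaction energy is the difference between the separate, relaxed molecules of the two sides: what the product side has, less what the reactant side has; the class is one in which two molecules become one; energies, geometries and harmonic frequencies alike come from B3LYP-D3(BJ)/def2-SVP, gas phase. The electronic reaction energy of this step, -77.4 kcal/mol, becomes -72.2 kcal/mol with zero-point energy: the correction amounts to +5.2 kcal/mol. Every vibration keeps some energy even at absolute zero, its zero-point energy; two molecules end as one, so free motion has turned into further vibrations, and the product side holds more zero-point energy. For the 22,029 computed steps of whatever class in which two molecules become one, the largest with 28 non-hydrogen atoms, the median of the corrections is +4.5 kcal/mol and four in five fall between +3.4 kcal/mol and +5.6 kcal/mol; so a step of no known class is estimated by its electronic reaction energy plus 4.5 kcal/mol, with 1.1 kcal/mol as the margin. That margin comes from the classes counted, most of them cycloadditions, and holds less often outside them. For the 39 steps counted in this class alone the correction has a median of +5.0 kcal/mol and spans +4.4 kcal/mol to +5.6 kcal/mol in four cases of five; this step lies inside that range. With the class known, add 5.0 kcal/mol to a further step's electronic reaction energy to get the one with zero-point energy, with a margin of 0.6 kcal/mol (how far that range reaches from its median); a margin here is on the correction alone, not on the reaction energy's own accuracy. The coarser rule, worked on this step, gives -72.9 kcal/mol where the calculation has -72.2 kcal/mol: 0.7 kcal/mol apart, inside the coarser rule's margin of 1.1 kcal/mol. With the class known, -77.4 kcal/mol plus 5.0 kcal/mol comes to -72.4 kcal/mol, which leaves 0.2 kcal/mol to the computed -72.2 kcal/mol, inside the class's margin of 0.6 kcal/mol; on this step the class's rule is the closer of the two.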